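`S=c1n2nc(-c3ccc(cc3)Cl)sc2n[n:5]1[C@@H:10]1[O:9][CH2:2][C@H:7]([O:3]C(C)=O)[C@@H:4]([C@H:1]1[O:8]C(C)=O)[O:6]C(=O)C`

The part that moves is the six-membered ring C1-C10-O9-C2-C7-C4, and this is the whole molecule: `S=c1n2nc(-c3ccc(cc3)Cl)sc2n[n:5]1[C@@H:10]1[O:9][CH2:2][C@H:7]([O:3]C(C)=O)[C@@H:4]([C@H:1]1[O:8]C(C)=O)[O:6]C(=O)C` The step is a tetrahydropyran ring passing out of its chair. Note for later: acetate groups hang on this ring through O3 on C7, O6 on C4 and O8 on C1, C2 is its one methylene carbon, and C10 carries a fused pair of five-membered rings through N5, with a thione sulfur and a chlorophenyl ring out on that pair. The source of coordinates and energies is the neural network potential OrbMol v2. The chair is the one in which O8 on C1 is equatorial, N5 on C10 is equatorial, O3 on C7 is axial and O6 on C4 is equatorial. From the chair the ring goes over to a twist-boat. Every bond stays in place along the way, and the drawing reads the same at both ends.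

The forecaster took the start to be about the best chair open to this ring, with the big fused heterocycle and two acetates well placed and the one axial acetate facing only hydrogens on its side. Leaving that chair, the forecaster reasoned, meant crossing a region where the torsions around C1-C4 or C10-C1 flatten and eclipse neighbouring acetoxy groups, at a cost near that of a plain oxygen-containing six-membered ring, trimmed a little by O9. The vicinal acetates were taken to add gauche and eclipsing penalties near the crest, while the axial O3 gained relief as the ring twisted. The forecaster also thought the electronegative groups would lean toward pseudo-axial positions, where the acetate dipoles sit better. In the gas phase, the carbonyls and the thione sulfur were expected to find new contacts with ring hydrogens, and the heterocycle to rotate away from dipole repulsion, which would soften the end state. The call was a barrier a little above the parent ring's and a twist-boat about as far above the chair as the parent's, with the heterocycle on N5 staying pseudo-equatorial.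

Now the calculation. The zero is the first minimum, in gas-phase electronic energy, except where stated. The ring makes a climb of 6.7 kcal/mol in electronic energy to the saddle point, and the same crossing carries a barrier of 6.6 kcal/mol in free energy at 298 K, Grimme's treatment of low modes. The barrier comes from a single initial conformer. The guess for the barrier in electronic energy, 10.5 kcal/mol, was 3.8 kcal/mol too high. The total pucker of the ring goes from 0.55 Å in the chair to 0.56 Å in the transition structure and to 0.76 Å in the twist-boat. Counted from the start, the final form is 3.9 kcal/mol higher in electronic energy. The free energy of the step at 298 K comes to 4.0 kcal/mol. On end minus start in electronic energy the forecaster named 5.0 kcal/mol, which is 1.1 kcal/mol too high. The twist-boat then holds a barrier of 2.8 kcal/mol in electronic energy for the way back. The potential was fitted to ωB97M-V in def2-TZVPD. Last note to self: a chair with an axial group need not be the lower of the ring's two chairs. The inverted chair lies beyond this step and was not computed.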